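`[N-:2]=[N+:6]=[O:5].C/[CH:8]=[CH:1]\C1OCCO1`

A methyl group sits on C8 and a dioxolane ring sits on C1 in the reaction as drawn: `[N-:2]=[N+:6]=[O:5].C/[CH:8]=[CH:1]\C1OCCO1>>C[C@H:8]1[O:5][N:6]=[N:2][C@H:1]1C1OCCO1`. As drawn, from left to right, this step is a 1,3-dipolar cycloaddition of nitrous oxide to an alkene. The left side has two molecules. The first, `[N-:2]=[N+:6]=[O:5]`, is a chain of three atoms, N2, N6 and O5, with N6 in the middle. N6 carries a formal plus charge and the terminal N2 a formal minus charge. The second, `C/[CH:8]=[CH:1]\C1OCCO1`, has a double bond between C8 and C1, with one hydrogen on each of these carbons and its two groups drawn cis. The dioxolane ring is attached through its acetal carbon, the ring carbon between the two oxygens. The right side has one molecule, `C[C@H:8]1[O:5][N:6]=[N:2][C@H:1]1C1OCCO1`, with a new ring of five atoms: O5, N6, N2, C1 and C8. The new bonds are O5-C8, which ties the oxygen to the methyl-bearing carbon, and N2-C1, which ties the terminal nitrogen to the carbon bearing the dioxolane ring. O5-N6 drops to a single bond, and C8-C1 drops to a single bond. N2 and N6 carry no formal charge on this side. C8 and C1 are each drawn as stereocentres. A reaction energy is the difference between the separate, relaxed molecules of the two sides; the geometries come from B3LYP-D3(BJ)/def2-SVP and stay the same at both levels; electronic energies in the gas phase are used throughout. From B3LYP/def2-SVP to B3LYP-D3(BJ)/def2-SVP this step's reaction energy goes from -5.6 kcal/mol to -11.5 kcal/mol: the reaction energy shifts by -5.9 kcal/mol. For this class (284 counted steps), the shift has its median at -5.0 kcal/mol; -6.1 kcal/mol to -4.0 kcal/mol holds eight of ten; this step is among those counted and lies inside that span. On a further step of the class, take 5.0 kcal/mol off the value at B3LYP/def2-SVP, and the result estimates that step's reaction energy at B3LYP-D3(BJ)/def2-SVP, give or take 1.1 kcal/mol (how far that span reaches from its median); that margin is on the change of level alone. For this step the rule yields -5.6 kcal/mol less 5.0 kcal/mol, that is -10.6 kcal/mol, against -11.5 kcal/mol at B3LYP-D3(BJ)/def2-SVP; the difference, 0.9 kcal/mol, is inside the margin; the rule aside, 5.9 kcal/mol separates the value at B3LYP/def2-SVP from the value at B3LYP-D3(BJ)/def2-SVP.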